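Drawn structures first: `c1(/[CH:5]=[CH:9]/[C:1](=O)c2cc(OC)c(c(c2)OC)OC)c(nc2n1ccs2)C(F)(F)F.C(C(=O)OC)[S-:8]>>COC(C[S:8][C@@H:5](/[CH:9]=[C:1](/[O-])c1cc(c(c(c1)OC)OC)OC)c1c(nc2n1ccs2)C(F)(F)F)=O`. On the left, S8 carries the negative charge of the thioglycolate thiolate, and the ester group sits one methylene away from it. In the substrate, C1 is the carbonyl carbon and bears the trimethoxyphenyl ring. C9 joins C1 to C5, and the group on C5 is a fused ring system with a trifluoromethyl group on it. That system counts two five-membered rings, with two nitrogens and one sulfur between them. Between the two sides of the arrow, C5-S8 forms. C9-C5 and the bond from C1 to its oxygen become single bonds, and C1-C9 turns into a double bond. In the product, the oxygen on C1 carries the negative charge.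

Read left to right, the step is a conjugate addition of a thiolate to an unsaturated carbonyl compound.

The forecaster saw the structures, the changing bonds, the method and the questions, and no number. The forecaster reasoned that in the gas phase the anion would have no shell to lose, and that the intrinsic barrier should be small. It argued that contacts would hold the two partners in a real energy well, and that some of that stabilisation would have to be given up at the transition state. The forecaster thought the ester group would make the sulfur somewhat less nucleophilic. The forecaster judged the fused ring at C5 a donor that would reduce the electrophilicity of C5, and it thought the trifluoromethyl group would counteract this. The forecaster reasoned that the trimethoxyphenyl ketone would be a slightly weakened acceptor, and that addition would sacrifice the conjugation of the alkene with the fused ring. From all this the forecaster guessed a figure for the barrier above the bound partners. The forecaster reasoned that sulfur bonds were long and that thiolate additions had loose transition states, so it expected the forming C5-S8 bond to be stretched well beyond its final length.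

Now the calculation. The origin of both energies and geometries is OrbMol v2 (a neural network potential). The potential was trained to match ωB97M-V with def2-TZVPD. A small network trained on related steps at the potential's target DFT level corrected both geometries and energies. Counting starts at the two partners' complex, with gas-phase electronic energy.

The climb comes out as a barrier of 5.4 kcal/mol. The blind guess of 7.0 kcal/mol for the barrier was 1.6 kcal/mol too high. Next comes a reaction energy of 2.2 kcal/mol between the minima at either end. The start is one located arrangement of the partners, in one conformer, which need not be the lowest.

On to the bonds. GFN2-xTB supplied the Wiberg bond orders and the charges. The saddle point shows a C5-S8 bond order of 0.43 at the saddle, beside a C9-C5 bond order of 1.39 and a C1-C9 bond order of 1.25. As for the two partners, the substrate has taken up electron density at the transition state, and the thioglycolate thiolate has given up electron density at the transition state.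

Lengths now. The product side shows C5-S8 measuring 1.89 Å at the product end, and the saddle point shows C5-S8 at 2.29 Å in the transition structure. The guess of 2.40 Å for C5-S8 ended up 0.11 Å too long. The saddle point lies below the separated partners.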